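In `COC(=O)[C:1]1=[CH:9][C@@H:6]2[C@@](C)(Cl)C[C@H:4]1[O:8][C:5]2=O>>COC(=O)[C:1]1=[CH:4]C[C@](C)(Cl)[CH:6]=[CH:9]1.O=[C:5]=[O:8]`, an ester group sits on C1, and a ring carbon bearing a methyl group and a chlorine atom sits next to C6. As drawn, from left to right, this step is a retro-Diels-Alder loss of carbon dioxide from the bicyclic adduct of a 2-pyrone and an alkene. The left-hand molecule is a bicyclic lactone: a six-membered carbocycle with one ring double bond, spanned by a lactone bridge of two atoms. C4 and C6 are the bridgeheads of that frame. O8, the ring oxygen of the lactone, is attached to C4, and C5, the carbonyl carbon of the lactone, is attached to C6. Each bridgehead carries one hydrogen and is a stereocentre as drawn. C9 carries one hydrogen and forms the ring double bond with C1, the carbon that bears the ester group. The right-hand side holds two molecules. One is a cyclohexadiene ester with double bonds at C1-C4 and C6-C9, joined through the single bond C9-C1. The other is carbon dioxide, made up of C5, O8 and the carbonyl oxygen of the lactone. Two bonds break: C6-C5 and C4-O8. Neither side of the step shows a sigma bond between atoms that were previously unconnected. O8-C5 rises to a double bond in the carbon dioxide. In the ring, C6-C9 and C1-C4 each rise to a double bond, and C9-C1 drops to a single bond. C4 and C6 are stereocentres only on the left; on the right, each is a doubly bonded ring carbon that keeps its hydrogen. The two reaction energies told here are taken between the separate, relaxed molecules of the two sides, as the product side's energy less the reactant side's; throughout this class one molecule becomes two; a single level serves throughout, B3LYP-D3(BJ)/def2-SVP in the gas phase, for geometries and harmonic frequencies too; each species counts as an ideal gas at 1 atm, 298.15 K. This step's reaction energy: -5.9 kcal/mol in electronic energy, -21.1 kcal/mol in free energy; the correction is -15.2 kcal/mol. -12.9 kcal/mol is the entropy term by itself: splitting one molecule into two trades vibration for translation and rotation; the remaining -2.3 kcal/mol of the correction comes from zero-point energy and thermal enthalpy. Over all 8,144 computed steps in which one molecule becomes two, whatever their class, none larger than 24 non-hydrogen atoms, the corrections centre on a median of -15.1 kcal/mol, with four in five between -17.1 kcal/mol and -13.3 kcal/mol; a step of an unknown class can go by this: take 15.1 kcal/mol off its electronic reaction energy, give or take 2.0 kcal/mol. The margin is too narrow for some kinds of splitting, though, which take off about 18 kcal/mol. The 384 steps counted for this class have their median correction at -15.2 kcal/mol, and four in five of the corrections lie between -15.6 kcal/mol and -14.8 kcal/mol; the step told here stands inside that range. For a further step of the class: take 15.2 kcal/mol off its electronic reaction energy to obtain the one in free energy; margin 0.4 kcal/mol (how far that range reaches from its median); the two margins come from how far the corrections scatter; the error of the level itself is in neither. This step by the coarser rule: -21.0 kcal/mol, against -21.1 kcal/mol from the calculation, a gap of 0.1 kcal/mol, inside that rule's margin of 2.0 kcal/mol. With the class's median, -5.9 kcal/mol less 15.2 kcal/mol, the estimate for this step, -21.1 kcal/mol, meets the computed value to the tenth; on this step the class's rule is the closer of the two.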